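In `[NH:4]=[CH2:1].C[NH:8][CH:9]1C[C:7]1=O>>C/[N:8]=[CH:9]/C[C:7](=O)[CH2:1][NH2:4]`, only hydrogens sit on the two atoms of the imine, C1 and N4, whereas the three-membered ketone carries a methylamino group on C9, the ring carbon next to the carbonyl carbon C7. This step is classed by the bonds that change in it: a carbon-carbon bond forms, a hydrogen-nitrogen bond forms, a carbon-carbon bond breaks, a hydrogen-nitrogen bond breaks, a carbon-nitrogen single bond becomes a double bond and a carbon-nitrogen double bond becomes a single bond; the other members are steps that start from two molecules, taken from a public data set and computed anew, that share this pattern. The class takes in which changing bonds share an atom and leaves out all else in a structure; in size the members go up to 10 non-hydrogen atoms.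

The imine is methanimine, with two hydrogens on C1 and one on N4. The ketone is a cyclopropanone, whose ring consists of C7, C9 and a methylene carbon that bears no label and is bonded to both. C7 carries the carbonyl oxygen, and C9 carries one hydrogen besides the amine nitrogen N8. N8 in turn bears the methyl group and H8. C1-C7 is a new bond between the imine carbon and the carbonyl carbon. H8 passes from one nitrogen to the other: N8-H8 breaks and N4-H8 forms. C7-C9 breaks, and this opens the three-membered ring. C9-N8 rises to a double bond, and C1-N4 drops to a single bond. At the saddle point, C1, N4, H8, N8, C9 and C7 form a ring of six atoms. The product is an open chain with a new imine unit at C9 and N8, a ketone carbon C7 now bonded to C1, and an amino group at N4 that bears two hydrogens. In this chain, C9 reaches C7 only through the methylene carbon.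

Measured from the separated molecules, the two barriers share one level, B3LYP-D3(BJ)/def2-SVP, which also gave geometries and harmonic frequencies; each gas counts as ideal, 1 atm, 298.15 K; in this class two molecules meet at the saddle point. Zero-point energy, thermal enthalpy and entropy all change on the way up; the first two changes, and minus the temperature times the third, make the electronic barrier a free energy of activation. In free energy the barrier of this step reads 33.1 kcal/mol, in electronic energy 20.4 kcal/mol: they differ by the correction, +12.7 kcal/mol. The entropy term alone comes to +13.0 kcal/mol: at the saddle point two molecules move as one unit, and free motion has turned into vibration. 91 of this class's steps give a median correction of +10.5 kcal/mol; their middle four fifths span +8.4 kcal/mol to +11.7 kcal/mol; the step told here lies over that range. The rule to carry over: electronic barrier plus 10.5 kcal/mol gives the barrier in free energy, within 2.1 kcal/mol for at least four in five counted steps. 20.4 kcal/mol plus 10.5 kcal/mol makes 30.9 kcal/mol; computed: 33.1 kcal/mol; the gap, 2.2 kcal/mol, lies outside the margin. This step's electronic barrier is better taken from ωB97M-V/def2-TZVP, which on the same geometries gives 31.7 kcal/mol.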